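A: On the page stands `C/[N:4]=[CH:1]/[C:7](Cl)=[CH:8]\[O:5][SiH:9](C)C>>C[N:4](/[CH:1]=[C:7](/Cl)[CH:8]=[O:5])[SiH:9](C)C`. The forecaster thought at once of the silyl group passing from oxygen to nitrogen along the chain.

B: Read the drawing to me atom by atom. Which bonds have to change?

A: N4 carries a methyl group and is double-bonded to C1. C1 is joined to C7, which bears the chlorine, and C7 is double-bonded to C8. C8 holds O5, and O5 holds Si9. Si9 carries two methyl groups and one hydrogen on both sides of the arrow. On the right, N4-Si9 forms and O5-Si9 breaks. C1-C7 rises to a double bond and C8-O5 rises to a double bond, while N4-C1 drops to a single bond and C7-C8 drops to a single bond.

B: What name does the step go under?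

A: As drawn, from left to right, this step is a 1,5-shift of a silyl group from oxygen to nitrogen.

B: How did the forecaster picture the saddle point, with only that drawing to go on?

A: It reasoned that silicon tolerates a pentacoordinate environment, so the group could bond to both heteroatoms at once. Both bonds should be stretched by a comparable fraction. The forecaster argued that oxygen is smaller and holds silicon more tightly, so the silicon-oxygen distance should be a bit shorter than the silicon-nitrogen one.

B: And the energy of the step?

A: The forecaster judged that conjugation in the product would make up for giving up the stronger silicon-oxygen bond. It expected a step close to thermoneutral, so the transition state should sit centrally. The forecaster inferred its barrier from the cyclic geometry and from the ease of silicon with hypervalence.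

B: Then to the calculation, geometry before energy. What frames the migration?

A: The end points of the path bracket it with an O5-Si9 distance of 1.71 Å at the reactant end of the path and an N4-Si9 distance of 1.83 Å at the product end of the path.

B: At the saddle point, what about the bond that breaks?

A: The optimised structure has an O5-Si9 distance of 1.87 Å at the transition state. The forecast of 2.05 Å for O5-Si9 came out 0.18 Å too long.

B: And the bond that forms?

A: Here the calculation has an N4-Si9 distance of 2.05 Å. The forecast of 2.15 Å for N4-Si9 came out 0.10 Å too long, which counts as a hit.

B: Lengths are one measure. How far have the two bonds come by their electrons?

A: By bond order is meant the Wiberg bond order in the IAO basis, by charge the IAO charge, at B3LYP-D3(BJ)/def2-SVP. The saddle point carries a bond order of 0.48 for N4-Si9 at the transition state and a bond order of 0.49 for O5-Si9. N4-Si9 has covered 59% of the way to its product bond order, and O5-Si9 has covered 34% of the way to its product bond order. At the transition state, N4-Si9 is further along than O5-Si9. The two forming and breaking bonds have made 46% of their change in bond order on average at the transition state. The same structure has a synchronicity of 0.73 at the transition state. The blind forecast that the transition state would be central holds: this is a central transition state.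

B: What is the chain between the two heteroatoms doing at that point?

A: The two bonds drawn double on the right show a bond order of 1.24 for C1-C7 at the transition state and a bond order of 1.33 for C8-O5. The two drawn double on the left show a bond order of 1.62 for N4-C1 and a bond order of 1.46 for C7-C8.

B: And the charges on the atoms that trade the silyl group?

A: Si9 shows a charge of 1.15 e on Si9 at the reactant end of the path beside a charge of 1.09 e on Si9 at the transition state. The oxygen end has a charge of -0.53 e on O5 at the reactant end of the path beside a charge of -0.48 e on O5 at the transition state. The nitrogen end has a charge of -0.27 e on N4 at the reactant end of the path beside a charge of -0.26 e on N4 at the transition state.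

B: Now the energies, please. What convention do they follow, and where does the product stand?

A: What follows is enthalpy at ωB97M-V/def2-TZVP on geometries from B3LYP-D3(BJ)/def2-SVP in the gas phase wherever nothing else is named, with each barrier counted from the minimum at the reactant end of the path. The calculation assigns the step a 1.3 kcal/mol reaction energy in enthalpy between the minima at the two ends of the path at ωB97M-V/def2-TZVP//B3LYP-D3(BJ)/def2-SVP in the gas phase.

B: How high is the climb?

A: In the calculation, on the geometries optimised at B3LYP-D3(BJ)/def2-SVP, the saddle point's and those of the minima on both sides, the barrier in enthalpy above the minimum at the reactant end of the path in the gas phase comes to 4.4 kcal/mol at B3LYP-D3(BJ)/def2-SVP, 4.2 kcal/mol at B3LYP-D3(BJ)/6-31G(d), 2.2 kcal/mol at PBE0-D3(BJ)/def2-SVP, 5.5 kcal/mol at ωB97X-D/def2-TZVP and 4.8 kcal/mol at ωB97M-V/def2-TZVP. The blind forecast of 24.0 kcal/mol for the barrier in enthalpy above the minimum at the reactant end of the path at ωB97M-V/def2-TZVP//B3LYP-D3(BJ)/def2-SVP in the gas phase came out 19.2 kcal/mol too high.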